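`CS[c:4]1o[cH:7][cH:1][cH:6]1.FC[CH:8]=[O:5]`

The ring to watch holds six reacting atoms at the saddle point, namely C4, C6, C1, C7, O5 and C8, in the step `CS[c:4]1o[cH:7][cH:1][cH:6]1.FC[CH:8]=[O:5]>>CS[C@@:4]12O[C@@H:7]([CH:1]=[CH:6]1)[O:5][C@H:8]2CF`. The step drawn here, read from left to right, is a hetero-Diels-Alder reaction of a diene with a heterodienophile. What can a reader establish from the drawing alone? C4 carries the methylthio group and is bonded to the ring oxygen, and C7 is the other carbon bonded to that oxygen. C8 is the carbonyl carbon, bonded to O5, and bears the fluoromethyl group. Two bonds form: C4-C8 and C7-O5. C6-C1 rises to a double bond, C4-C6 drops to a single bond, C1-C7 drops to a single bond, and C8-O5 drops to a single bond. The shape at the saddle point is endo.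

Where was that saddle point found? It and the minima on both sides were optimised at B3LYP-D3(BJ)/def2-SVP, and every other level here is a single point on those structures. What has to be known before a barrier can be quoted? How large is the shift when the level changes with the structures held fixed? And does the reaction energy keep one sign from level to level?

A sceptic wants the convention settled before any energy: unless something else is named, barriers are counted from the separated molecules and given in electronic energy, in the gas phase, at B3LYP-D3(BJ)/def2-SVP.

Does the basis set alone matter? With B3LYP-D3(BJ)/def2-SVP as the reference, B3LYP-D3(BJ)/6-31G(d)//B3LYP-D3(BJ)/def2-SVP gives a barrier, counted from the separated molecules, that is 1.6 kcal/mol lower, in electronic energy in the gas phase. For the next level, another functional on that same basis set, with B3LYP-D3(BJ)/def2-SVP as the reference, M06-2X/6-31G(d)//B3LYP-D3(BJ)/def2-SVP gives a barrier, counted from the separated molecules, that is 1.5 kcal/mol lower, in electronic energy in the gas phase. With that functional kept and the basis set exchanged once again, with B3LYP-D3(BJ)/def2-SVP as the reference, M06-2X/def2-TZVP//B3LYP-D3(BJ)/def2-SVP gives a barrier, counted from the separated molecules, that is 3.8 kcal/mol higher, in electronic energy in the gas phase. The final level brings a third functional on that same basis set, and here with B3LYP-D3(BJ)/def2-SVP as the reference, ωB97X-D/def2-TZVP//B3LYP-D3(BJ)/def2-SVP gives a barrier, counted from the separated molecules, that is 6.9 kcal/mol higher, in electronic energy in the gas phase.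

Those are differences; what are the barriers themselves? In the same order, beginning from the reference, one set of structures, the saddle point and the minima on both sides as optimised at B3LYP-D3(BJ)/def2-SVP, gives a barrier in electronic energy above the separated molecules in the gas phase of 19.8 kcal/mol at B3LYP-D3(BJ)/def2-SVP, 18.2 kcal/mol at B3LYP-D3(BJ)/6-31G(d), 18.3 kcal/mol at M06-2X/6-31G(d), 23.6 kcal/mol at M06-2X/def2-TZVP and 26.7 kcal/mol at ωB97X-D/def2-TZVP.

How do the two sides of the step stand against each other, level by level? The step carries a 1.7 kcal/mol reaction energy in electronic energy between the separate, relaxed molecules of the two sides at B3LYP-D3(BJ)/def2-SVP in the gas phase. Next to it stands a 0.1 kcal/mol reaction energy in electronic energy between the separate, relaxed molecules of the two sides at B3LYP-D3(BJ)/6-31G(d)//B3LYP-D3(BJ)/def2-SVP in the gas phase. The following entry is a -5.2 kcal/mol reaction energy in electronic energy between the separate, relaxed molecules of the two sides at M06-2X/6-31G(d)//B3LYP-D3(BJ)/def2-SVP in the gas phase. The remaining two levels bring a 0.7 kcal/mol reaction energy in electronic energy between the separate, relaxed molecules of the two sides at M06-2X/def2-TZVP//B3LYP-D3(BJ)/def2-SVP in the gas phase and a 3.8 kcal/mol reaction energy in electronic energy between the separate, relaxed molecules of the two sides at ωB97X-D/def2-TZVP//B3LYP-D3(BJ)/def2-SVP in the gas phase.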